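On seeing the two structures, the forecaster thought of a cycloaddition in which a three-atom unit of one molecule would add across the double bond of the other. The molecules are `CC(=O)C=[N+]=[N-]` and `C/C=C/OC`, and the product `CO[C@H]1N=N[C@H](C(C)=O)[C@@H]1C` has a five-membered ring. With labels the step reads `CC(=O)[CH:7]=[N+:4]=[N-:2].CO/[CH:3]=[CH:1]/C>>CO[C@H:3]1[N:2]=[N:4][C@H:7](C(C)=O)[C@@H:1]1C`. As drawn, C7-C1 forms and N2-C3 forms. C7 bears the acetyl group, C3 the methoxy group and C1 a methyl group. For the names used below, partner A is `CC(=O)[CH:7]=[N+:4]=[N-:2]`, which bears N2, N4 and C7, and partner B is `C/[CH:1]=[CH:3]/OC`, which bears C1 and C3.

The forecaster reasoned that the methoxy group would push electron density toward C1 and make that carbon the nucleophilic end of the alkene. It reasoned that the acetyl group would draw density away from C7 and make it the electrophilic end of the three-atom unit, while N2 was thought to be the weaker electrophile, a ranking that is probably mistaken, since the electrophilic end of a diazo ketone is normally the terminal nitrogen. The main contact was therefore expected between C1 and C7, so that the carbon-carbon distance should be the shorter of the two at the saddle point. The carbon-nitrogen distance was expected to stay clearly longer and to close only as the ring folded. For the barrier, the forecaster argued that the two molecules should suit one another as a pair, which should bring the cost below that of an unactivated pair. The forecaster assumed that some cost would remain for bending both molecules and for giving up the conjugation between the acetyl group and C7. With both new contacts still long, the forecaster concluded that the saddle point would lie on the side of the reactants.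

The geometry comes first. At the optimised saddle point the reacting atoms form a ring of five atoms, with the acetyl carbonyl group turned s-trans to the C7-N4 bond, and the structure has a single imaginary frequency of 481i cm-1. For the carbon-carbon contact the calculation finds C7-C1 measuring 2.19 Å at the transition state. The forecast of 2.20 Å for C7-C1 came out 0.01 Å too long, which counts as a hit. The other contact appears as N2-C3 measuring 2.26 Å. On this second distance, the forecast of 2.60 Å for N2-C3 came out 0.34 Å too long. At the far end of the path stand C7-C1 measuring 1.54 Å at the product end of the path and N2-C3 measuring 1.51 Å.

How far each bond has come is a matter of bond orders, and here the charges are IAO charges and the bond orders are of Wiberg's kind, in the IAO basis, at B3LYP-D3(BJ)/def2-SVP. The computed values show C7-C1 with a bond order of 0.37 at the transition state and N2-C3 with a bond order of 0.32. On that scale, C7-C1 has covered 38% of the way to its product bond order, and N2-C3 has covered 34% of the way to its product bond order. Within the three-atom unit and the alkene there are C7-N4 with a bond order of 1.21, C1-C3 with a bond order of 1.46 and N4-N2 with a bond order of 2.23. As an overall figure, the two forming bonds have made 36% of their change in bond order on average. Concerning the place of the saddle point on the path: the blind forecast that the transition state would be early holds: the saddle point is early.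

What passes between the two molecules can be read from orbitals and charge. In the frontier orbitals, the gap from the HOMO of partner B to the LUMO of partner A at B3LYP-D3(BJ)/def2-SVP, 3.7 eV, is smaller than the gap from the HOMO of partner A to the LUMO of partner B at B3LYP-D3(BJ)/def2-SVP, 7.7 eV. In the same direction, partner A has taken up 0.07 e of charge at the transition state.

The question of height remains, and a convention is needed for it: what follows is electronic energy at ωB97M-V/def2-TZVP on geometries from B3LYP-D3(BJ)/def2-SVP in the gas phase wherever nothing else is named, with each barrier counted from the separated molecules. A decomposition is available at the level of the geometry, where the 27.2 kcal/mol of electronic energy to distort partner A, the 11.9 kcal/mol of electronic energy to distort partner B and the electronic interaction energy of -20.1 kcal/mol between them add up to the barrier of 19.0 kcal/mol in electronic energy above the separated molecules at B3LYP-D3(BJ)/def2-SVP in the gas phase. The energy balance of the step is described by a reaction energy in electronic energy between the separate, relaxed molecules of the two sides at ωB97M-V/def2-TZVP//B3LYP-D3(BJ)/def2-SVP in the gas phase that comes to -29.8 kcal/mol. The climb itself comes out as a 23.1 kcal/mol barrier in electronic energy above the separated molecules at ωB97M-V/def2-TZVP//B3LYP-D3(BJ)/def2-SVP in the gas phase. The blind forecast of 16.0 kcal/mol for the barrier in electronic energy above the separated molecules at ωB97M-V/def2-TZVP//B3LYP-D3(BJ)/def2-SVP in the gas phase came out 7.1 kcal/mol too low.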